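I start with the structures: `COC(=O)c1ccc([C:5]#[N+:9][CH-:8]/[CH:1]=[CH:2]/C)cc1>>COC(=O)c1ccc([C:5]2=[N:9][CH:8]=[CH:1][C@H:2]2C)cc1`.

C5 carries a benzene ring, and that ring has a methyl ester group para to C5. C2 carries a methyl group and one hydrogen. C1 and C8 each carry one hydrogen. N9 sits between C5 and C8, with a formal plus on N9 and a formal minus on C8. The product has neither charge.

Now I read off the changes. The new bond is C5-C2. No bond is drawn as breaking. C1-C2 drops to a single bond. C8-C1 rises to a double bond. C5-N9 is triple in the reactant and double in the product. The product holds a five-membered ring. In that ring, C2 is a stereocentre bearing the methyl group, a hydrogen, C1 and C5.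

As drawn, from left to right, this step is a 1,5-electrocyclisation of a C-vinyl nitrile ylide.

That leaves three questions. How high is the barrier? From where do I count it? How does the number move when I change the method on the same geometries?

For the energies, what follows is electronic energy at ωB97M-V/def2-TZVP on geometries from B3LYP-D3(BJ)/def2-SVP in the gas phase, with each barrier counted from the reactant at its lowest located minimum, wherever nothing else is named.

I take the height now. For the closure of C5-C2, the calculation finds a 9.1 kcal/mol barrier in electronic energy above the reactant at its lowest located minimum at ωB97M-V/def2-TZVP//B3LYP-D3(BJ)/def2-SVP in the gas phase.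

Next comes the starting point. The path has a minimum of its own at the reactant end, and I can count from there too. The same saddle point then stands at an 8.8 kcal/mol barrier in electronic energy above the minimum at the reactant end of the path at ωB97M-V/def2-TZVP//B3LYP-D3(BJ)/def2-SVP in the gas phase.

I turn to the method and keep the structures fixed. Level after level on the same structures (the saddle point and the minima on both sides, from B3LYP-D3(BJ)/def2-SVP), the barrier in electronic energy above the reactant at its lowest located minimum in the gas phase reads 11.9 kcal/mol at B3LYP-D3(BJ)/def2-SVP, 13.3 kcal/mol at B3LYP/6-31G(d), 11.3 kcal/mol at PBE0-D3(BJ)/def2-SVP, 10.5 kcal/mol at PBE0-D3(BJ)/def2-TZVP and 9.1 kcal/mol at ωB97M-V/def2-TZVP.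

I go through the shifts one at a time. With B3LYP-D3(BJ)/def2-SVP as the reference, B3LYP/6-31G(d)//B3LYP-D3(BJ)/def2-SVP gives a barrier, counted from the reactant at its lowest located minimum, that is 1.4 kcal/mol higher, in electronic energy in the gas phase. Next, with B3LYP-D3(BJ)/def2-SVP as the reference, PBE0-D3(BJ)/def2-SVP//B3LYP-D3(BJ)/def2-SVP moves the barrier, counted from the reactant at its lowest located minimum, by no more than 0.6 kcal/mol, in electronic energy in the gas phase: the two values count as about the same. Then, with B3LYP-D3(BJ)/def2-SVP as the reference, PBE0-D3(BJ)/def2-TZVP//B3LYP-D3(BJ)/def2-SVP gives a barrier, counted from the reactant at its lowest located minimum, that is 1.4 kcal/mol lower, in electronic energy in the gas phase.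

Where does the step lead? This step has a reaction energy that comes to -49.5 kcal/mol in electronic energy between the minima at the two ends of the path at ωB97M-V/def2-TZVP//B3LYP-D3(BJ)/def2-SVP in the gas phase. It also has a reaction energy that comes to -40.4 kcal/mol in electronic energy between the minima at the two ends of the path at B3LYP-D3(BJ)/def2-SVP in the gas phase.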